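Start with what is drawn. The reactant `[H]/[N:5]=[C:7](\[O:6][CH:3]=O)[CH3:2]` has a central carbon, C7, that carries three things: a double bond to N5, whose other substituent is a hydrogen; a methyl group, C2, one of whose hydrogens is H2; and an oxygen, O6. That oxygen is tied to a formyl carbon, C3, which has its own carbonyl oxygen and one hydrogen. The products are `[O:6]=[C:7]1[CH2:2][NH:5]1`, a three-membered ring made of N5, C7 and C2 with the carbonyl on C7, and `[CH2:3]=O`, which carries off C3 along with H2.

Four bonds must change as drawn. C2-H2 breaks and C3-H2 forms, so the hydrogen moves from the methyl carbon to the formyl carbon. O6-C3 breaks, which frees the small fragment. C2-N5 forms, which closes the ring. The reacting atoms make up a ring of six atoms at the transition state.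

What would one expect from the structures alone? The forecaster reasoned that everything in this step is costly: an ordinary methyl hydrogen has to go, and the formyl carbon should be only a moderately willing taker. It thought that the link between the formyl carbon and the ester oxygen would be given up. On those grounds it expected a very high barrier, and it expected a transition state pushed toward the product side. On the sequence, the forecaster held that the hydrogen transfer should come first. It reasoned that cutting the oxygen-carbon bond first would leave an acyl fragment with nothing to support it, and that the nitrogen could close only once the methyl carbon had started to give up its hydrogen. The forecaster concluded that the hydrogen shift would be finished before the rest reorganised, so that the path should show two recognisable stages.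

Now follow the path. Two conventions are needed: what follows is electronic energy at B3LYP-D3(BJ)/def2-SVP in the gas phase wherever nothing else is named, with each barrier counted from the minimum at the reactant end of the path, and by bond order is meant the Wiberg bond order in the IAO basis.

Look at the start of the stretch and at the four changing bonds there, with an eye on where H2 stands between its two carbons. The calculation gives this picture of the molecule: 2% into the stretch of the path in which the bonds change, the electronic energy at B3LYP-D3(BJ)/def2-SVP in the gas phase stands at 20.8 kcal/mol above the minimum at the reactant end of the path; C3-H2 is 2.15 Å long (bond order 0.02), C2-N5 is 2.38 Å long (0.02), C2-H2 is 1.10 Å long (0.94), O6-C3 is 1.52 Å long (0.86).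

Which of the bonds moves on from there? As the calculation has it, O6-C3 reaches half of its change at 37% of the stretch of the path in which the bonds change. For the methyl hydrogen, C2-H2 reaches half of its change at 65% of that stretch. On the sequence: the blind forecast that C2-H2 would change before O6-C3 along the path does not hold: along the path C2-H2 lags behind O6-C3.

Where is the top of the hill? In the calculation, the transition state lies at 71% of the stretch of the path in which the bonds change. On its position: the blind forecast that the transition state would be late holds: judged by how far the bond changes have come, the transition state is late.

Just beyond the top it is worth looking at the ring closure and at what is left of the two old bonds. There, 74% into the stretch of the path in which the bonds change, the electronic energy at B3LYP-D3(BJ)/def2-SVP in the gas phase stands at 90.2 kcal/mol above the minimum at the reactant end of the path; C3-H2 is 1.19 Å long (bond order 0.71), C2-N5 is 2.09 Å long (0.44), C2-H2 is 1.62 Å long (0.21), O6-C3 is 2.33 Å long (0.13).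

Does the profile show a break between one set of changes and another? On the shape of the path: the blind forecast that the path would run in two stages does not hold: the path runs in one stage.

That leaves the height. For the climb the calculation gives a barrier of 90.5 kcal/mol in electronic energy above the minimum at the reactant end of the path at B3LYP-D3(BJ)/def2-SVP in the gas phase. A second functional on the same geometries gives a barrier of 97.6 kcal/mol in electronic energy above the minimum at the reactant end of the path at ωB97M-V/def2-TZVP//B3LYP-D3(BJ)/def2-SVP in the gas phase. On the height: the blind forecast of 58.0 kcal/mol for the barrier in electronic energy above the minimum at the reactant end of the path at B3LYP-D3(BJ)/def2-SVP in the gas phase came out 32.5 kcal/mol too low.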